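Note to self on one ring opening with two outcomes. Both paths leave from the same kind of starting structure and both arrive at an open chain; what differs is the geometry of the new alkene. The starting structure is a four-membered ring holding a ketone carbonyl, a ring double bond, a methyl group on that double bond and a benzyl group on the saturated ring carbon. With labels it is `C[C:3]1=[CH:6][C:9](=O)[C@@H:1]1Cc1ccccc1`. C1 carries the benzyl group and one hydrogen, C3 the methyl group, C6 one hydrogen and C9 the carbonyl oxygen. The ring runs C1, C3, C6, C9 and back to C1.

The E-alkene path is drawn as `C[C:3]1=[CH:6][C:9](=O)[C@@H:1]1Cc1ccccc1>>C/[C:3]([CH:6]=[C:9]=O)=[CH:1]\Cc1ccccc1`. The Z-alkene path is drawn as `C[C:3]1=[CH:6][C:9](=O)[C@H:1]1Cc1ccccc1>>C/[C:3]([CH:6]=[C:9]=O)=[CH:1]/Cc1ccccc1`. Read side by side, the two drawings differ in the stereo mark at C1 and in the double-bond geometry on the product side. The two starting rings are mirror images, but the hand drawn is arbitrary: either enantiomer can take either path. The connectivity changes are identical, and the paths go by the name of the alkene.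

Now the bonds, the same on both paths. C9-C1 breaks, and it is the one bond drawn as breaking. C9-C6 rises to a double bond, giving the ketene end of the chain. C3-C1 rises to a double bond, the new alkene. C6-C3 drops to a single bond.

For bonds and atoms, by bond order is meant the Wiberg bond order in the IAO basis, by charge the IAO charge, at B3LYP-D3(BJ)/def2-SVP. Open questions for each path: where does the saddle point sit between ring and chain, how high is it, and what happens to the charges at the two ends of the breaking bond? Does the alkene geometry touch any of these?

For all energies, the setting, unless another is named: electronic energy, ωB97M-V/def2-TZVP//B3LYP-D3(BJ)/def2-SVP, the gas phase; a barrier is measured from the reactant at its lowest located minimum.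

Start with the position of the saddle point. In the calculation, the transition state is central in both paths.

Next, the heights, both counted from the reactant. Going from the E-alkene path to the Z-alkene path raises the barrier in electronic energy above the reactant at its lowest located minimum at ωB97M-V/def2-TZVP//B3LYP-D3(BJ)/def2-SVP in the gas phase by 4.5 kcal/mol, from 28.3 kcal/mol to 32.8 kcal/mol. On these barriers, the E-alkene path is favoured over the Z-alkene path, of the paths computed.

What about the two carbons of the breaking bond, C9 and C1, at the saddle point? Here the two paths are about the same in the charge on C9 and the charge on C1, all at the transition state.

And the far end of each path, the open chain relative to the ring? For the two products, the reaction energy in electronic energy between the reactant and the product, each at its lowest located minimum at ωB97M-V/def2-TZVP//B3LYP-D3(BJ)/def2-SVP in the gas phase on the E-alkene path, 2.4 kcal/mol, and that on the Z-alkene path, 1.5 kcal/mol, are about the same.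

Last, the same two barriers from the geometry optimisation itself: the barrier in electronic energy above the reactant at its lowest located minimum at B3LYP-D3(BJ)/def2-SVP in the gas phase on the Z-alkene path, 30.3 kcal/mol, is higher than that on the E-alkene path, 25.4 kcal/mol.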